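At the reactant end of the path the molecule is one closed ring, and a careful reader starts by establishing what that ring holds and what has to become of it. The reaction as drawn is `C[C@:5]1(c2ccccc2)[CH:7]=[CH:9][CH2:6][S:3]1(=O)=O>>C/[C:5](c1ccccc1)=[CH:7]\[CH:9]=[CH2:6].O=[S:3]=O`

The step drawn here, read from left to right, is a cheletropic loss of sulfur dioxide from a 3-sulfolene to a diene.

Take the left side atom by atom. The ring there has five members. It is made up of S3, C5, C7, C9 and C6. S3 carries two oxygens and is bonded to C5 and to C6. C5 carries a methyl group and a phenyl group, C6 is a methylene group, and C7 and C9 are joined by a double bond.

Now the right side. Sulfur stands apart with both its oxygens, and the carbons form an open chain. C5 still carries its methyl and phenyl groups and is doubly bonded to C7, while C9 is doubly bonded to C6, a methylene end.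

Setting the two sides against each other gives the list of changes. C5-S3 breaks. C6-S3 breaks. C5-C7 rises to a double bond, C9-C6 rises to a double bond, and C7-C9 drops to a single bond.

The drawing says what must change and nothing on how it happens. What has to be known? Where along the path does the transition state lie? How high does it stand? Do the two bonds to sulfur change together or one after the other? Does the path pause anywhere on the way? And how do its two ends compare in energy? Each of these questions waits for a number, and a number is worth nothing until its basis is stated. What follows is electronic energy at B3LYP-D3(BJ)/def2-SVP in the gas phase wherever nothing else is named, with each barrier counted from the minimum at the reactant end of the path. A bond can be followed by its length and by its order, and by bond order is meant the Wiberg bond order in the IAO basis.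

The atoms to watch on the climb are S3 and its two carbon neighbours: 24% into the stretch of the path in which the bonds change, the electronic energy at B3LYP-D3(BJ)/def2-SVP in the gas phase stands at 11.0 kcal/mol above the minimum at the reactant end of the path; C5-S3 is 2.23 Å long (bond order 0.46), C6-S3 is 1.96 Å long (0.65).

Next comes the top of the path, and its position has to be settled ahead of its height. The transition state comes at 50% of the stretch of the path in which the bonds change, and judged by how far the bond changes have come, the transition state is central. How high is that point? The calculation gives a 17.6 kcal/mol barrier in electronic energy above the minimum at the reactant end of the path at B3LYP-D3(BJ)/def2-SVP in the gas phase, beside a 32.1 kcal/mol barrier in electronic energy above the minimum at the reactant end of the path at ωB97M-V/def2-TZVP//B3LYP-D3(BJ)/def2-SVP in the gas phase.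

That leaves the question of sequence, and for it each bond to sulfur needs its own marker on the path. C5-S3 reaches half of its change at 39% of the stretch of the path in which the bonds change, and C6-S3 reaches half of its change at 50% of that stretch. Does the path pause anywhere on the way?

The path has a single stage.

Past the transition state, the same two bonds at S3 remain the things to look at. There, 75% into the stretch of the path in which the bonds change, the electronic energy at B3LYP-D3(BJ)/def2-SVP in the gas phase stands at 13.2 kcal/mol above the minimum at the reactant end of the path; C5-S3 is 2.65 Å long (bond order 0.10), C6-S3 is 2.59 Å long (0.14). The point at 75% of that stretch is not the path's end: its energy stands 14.7 kcal/mol above the minimum at the product end of the path. The step as a whole carries a -1.5 kcal/mol reaction energy in electronic energy between the minima at the two ends of the path at B3LYP-D3(BJ)/def2-SVP in the gas phase. This step's reaction energy is better taken from ωB97M-V/def2-TZVP, which on the same geometries gives +11.3 kcal/mol. In electronic energy the step is therefore uphill, not downhill.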